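`[H]/N=[C:4]1/[C:8](=C)[NH:1][NH:3][CH2:11]1>>[NH+]#[C:4][CH2-:11].[H]/[N:3]=[NH+:1]/[C-:8]=C` is the first reaction, and five of its atoms carry labels. In the starting molecule `[H]/N=[C:4]1/[C:8](=C)[NH:1][NH:3][CH2:11]1` these five make up a five-membered ring. C4 is the ring carbon that carries an imine nitrogen outside the ring, by a double bond. C8, next to it, is the ring carbon that carries a methylene group outside the ring, also by a double bond. N1 is a ring nitrogen with one hydrogen, bonded to C8 on one side and to N3 on the other. N3 is the second such nitrogen, again with one hydrogen, and it links N1 to C11. C11 is the ring's methylene carbon, and its other neighbour in the ring is C4.

`N/[C:9](N[CH:10]=[O:6])=[CH:12]\O>>N[C:9]12N[C@@H:10]1[O:6][C@@H:12]2O` is the second reaction, with four labelled atoms. Its starting molecule `N/[C:9](N[CH:10]=[O:6])=[CH:12]\O` is an open chain. C9 is an alkene carbon that carries a free amino group and a second nitrogen. That second nitrogen bears a formyl group, whose carbon is C10 and whose oxygen is O6. C12 is the other alkene carbon, with a hydroxyl group and one hydrogen on it.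

Back to the ring compound. C4-C8 breaks, and C11-N3 breaks. With these two ring bonds gone, the five atoms divide into two sets. C4 and C11 stay joined and leave as `[NH+]#[C:4][CH2-:11]`, drawn with a triple bond from C4 to a nitrogen that bears one hydrogen and a positive formal charge, and with a negative formal charge on C11. C8, N1 and N3 stay joined and leave as `[H]/[N:3]=[NH+:1]/[C-:8]=C`. In this fragment N1-N3 rises to a double bond, N1 is drawn with a positive formal charge and C8 with a negative one, and the methylene group is still on C8 by its double bond. Each fragment is neutral overall, with one plus and one minus in the drawing. New at the end are two separate molecules, a carbon-nitrogen triple bond, a nitrogen-nitrogen double bond and four formal charges.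

Now the open-chain compound. C9-C10 forms, and C12-O6 forms. C9-C12 drops to a single bond, and C10-O6 drops to a single bond. The product `N[C:9]12N[C@@H:10]1[O:6][C@@H:12]2O` has two rings. A three-membered ring of two carbons and the nitrogen that bore the formyl group shares one edge with a four-membered ring of three carbons and one oxygen. The amino group stays on C9 and the hydroxyl group on C12. C10 and C12 are drawn with defined stereochemistry, and the drawing has no formal charge anywhere.

Side by side, both starting molecules are neutral, both have seven atoms other than hydrogen, and both hold a carbon-carbon double bond with a nitrogen on one of its carbons. The first reaction starts from a ring and opens it; the second reaction starts from a chain and ends with two rings. The first reaction has three nitrogens and no oxygen, the second reaction two nitrogens and two oxygens. Two bonds break and none forms in the first reaction; two bonds form and none breaks in the second reaction. The first reaction's products are drawn with formal charges, the second reaction's product with none. These are several differences at once. On the count of molecules and on the hydrogens, the first reaction turns one molecule into two, the second reaction one into one; in neither is a hydrogen among the atoms whose bonds form or break.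

How high is the barrier of each, and what happens to it on the way from the electronic energy to the free energy?

The level is ωB97M-V/def2-TZVP on geometries from B3LYP-D3(BJ)/def2-SVP in the gas phase throughout; each barrier is counted from the minimum at the reactant end of the path. Zero-point and thermal terms come from the frequencies at B3LYP-D3(BJ)/def2-SVP, at 298.15 K. The barrier of the first reaction, kind by kind, in kcal/mol: 87.9 (electronic energy), 82.8 (with zero-point energy), 83.8 (enthalpy), 81.5 (free energy, harmonic, 1 atm), 81.7 (free energy, low modes after Grimme, 1 M). From electronic energy to free energy, the second reaction's barrier in kcal/mol reads 83.0, 82.2 (zero-point energy added), 81.2 (enthalpy), 83.6 (free energy, harmonic, 1 atm), 83.5 (free energy, low modes after Grimme, 1 M).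

What does the zero-point energy do to each? In the calculation, adding zero-point energy moves the first reaction's barrier by -5.1 kcal/mol and the second reaction's by -0.8 kcal/mol: the first reaction's step is the lower by 4.3 kcal/mol. The next step to look at goes from enthalpy to free energy. Here from enthalpy to free energy (harmonic, 1 atm) the second reaction's barrier shifts by +2.4 kcal/mol and the first reaction's by -2.3 kcal/mol; 4.7 kcal/mol lies between the two steps, and the higher one is the second reaction's. The last kind of free energy also changes the standard state. From 1 atm to 1 M neither free-energy barrier moves: in each reaction one species becomes one saddle point.

How do the two zero-point steps sit among other computed reactions of their own sort? The first reaction's zero-point step, -5.1 kcal/mol, lies between the first and the last tenth of the 1,588 computed reactions in which one molecule ends as more: median -4.2 kcal/mol, first and last tenth -6.1 kcal/mol and -2.3 kcal/mol. -0.8 kcal/mol is the second reaction's zero-point step; the 5,363 computed reactions in which one molecule stays one have a median of -2.2 kcal/mol, with the first tenth at -3.9 kcal/mol and the last at -0.9 kcal/mol: it lies above the last.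

Which barrier stands above the other, and in which kind of energy? At the two ends of the series, in electronic energy the first reaction's barrier is the higher by 4.9 kcal/mol; in free energy (low modes after Grimme, 1 M) the second reaction's is, by 1.8 kcal/mol: the order has turned round. And among other pairs like this one, what of the zero-point steps? As in 66 of 100 pairs of this kind, the reaction whose molecule ends as more has the lower zero-point step.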